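Student: Can you walk me along this reaction, from the two molecules I start with to the ring that comes out?

Tutor: Gladly, and we will take it slowly. Start at the reactant end of the path, with the two molecules as drawn. The whole reaction, with its reacting atoms labelled, is `CC(=O)/[CH:4]=[N+:2](\C)[CH2-:8].C1CC1[CH:1]=[CH2:6]>>CC(=O)[C@H:4]1[N:2](C)[CH2:8][C@@H:1](C2CC2)[CH2:6]1`. As drawn, from left to right, this step is a 1,3-dipolar cycloaddition of an azomethine ylide to an alkene.

Read the left-hand molecule atom by atom. C4 carries one hydrogen and an acetyl group, and it is double-bonded to N2. N2 carries a methyl group and the formal positive charge. It is also joined to C8, a methylene end with the formal negative charge. So N2 is the middle atom of the chain C4, N2, C8. In the right-hand molecule, C1 carries a cyclopropyl group and is double-bonded to C6, a terminal methylene.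

Now compare the product side. Two bonds form: C4-C6 and C8-C1. The two ends of the chain, C4 and C8, take up the new bonds, and C6 and C1 are the atoms they meet. C6-C1 drops to a single bond, and so does C4-N2. The product is drawn with a five-membered ring that contains one nitrogen, and it carries no formal charges. The three-membered ring of the cyclopropyl group is drawn intact. The path we follow has an endo transition state, with cyclopropyl as the reference group, and it is s-cis at the carbonyl group on C4.

Two conventions come next. The setting, unless another is named: electronic energy, B3LYP-D3(BJ)/def2-SVP, the gas phase, with a barrier measured from the complex of the two partners. By bond order is meant the Wiberg bond order in the IAO basis, by charge the IAO charge. The path runs in one stage.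

Look now at the atom pairs that must join, C4 with C6 and C8 with C1: at 2% of the stretch of the path in which the bonds change, the electronic energy at B3LYP-D3(BJ)/def2-SVP in the gas phase is 2.5 kcal/mol above the complex of the two partners, with C4-C6 at 2.80 Å (bond order 0.06), C8-C1 at 2.80 Å (0.06).

Where along that stretch does the transition state lie? 42% of the stretch of the path in which the bonds change lies before the transition state.

How high does it stand? The calculation arrives at a barrier that comes to 8.1 kcal/mol in electronic energy above the complex of the two partners at B3LYP-D3(BJ)/def2-SVP in the gas phase. Right beside it stands a barrier that comes to 10.3 kcal/mol in electronic energy above the complex of the two partners at ωB97M-V/def2-TZVP//B3LYP-D3(BJ)/def2-SVP in the gas phase.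

How far have the two forming bonds come at that point, as a pair? The two forming bonds have made 31% of their change in bond order at the transition state, on average: by that measure (under 40% early, over 60% late) it is early; where it lies on the way, in per cent of the stretch, is another measure.

Past the transition state, keep your eye on the same pairs, C4-C6 and C8-C1: at 50% of the stretch of the path in which the bonds change, the electronic energy at B3LYP-D3(BJ)/def2-SVP in the gas phase is 7.0 kcal/mol above the complex of the two partners, with C4-C6 at 2.34 Å (bond order 0.38), C8-C1 at 2.12 Å (0.49).

From the point at 50% of that stretch the energy has 48.2 kcal/mol yet to fall to the minimum at the product end of the path. Across the step, the calculation reports a reaction energy of -41.2 kcal/mol in electronic energy between the minima at the two ends of the path at B3LYP-D3(BJ)/def2-SVP in the gas phase. For steps of this kind the more reliable ωB97M-V/def2-TZVP puts the reaction energy about 9 kcal/mol lower than B3LYP-D3(BJ)/def2-SVP does, which would make it about -50 kcal/mol for this step.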